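Bonds to make and break in `CC(=O)Oc1cccc[c:8]1[O:9]/[C:3](C)=[N:1]/C>>CC(=O)Oc1cccc[c:8]1[N:1](C)[C:3](C)=[O:9]`: C8-N1 forms and C8-O9 breaks.

The step drawn here, read from left to right, is a Chapman rearrangement.

Going through the left side atom by atom. The reactant, `C/[N:1]=[C:3](\C)[O:9][c:8]1ccccc1OC(C)=O`, is an aryl imidate built on a benzene ring. C8 is a ring carbon, and here it holds O9. O9 links C8 to C3. C3 carries a methyl group and is double-bonded to N1. N1 carries a methyl group of its own and has no bond to the ring. Reading outward from the ring, the chain runs C8, O9, C3, N1, and its end atom, N1, is the one that ends up on C8.

What sits next to the reacting atoms: the ring carbon beside C8 carries an acetoxy group, attached through its own oxygen. That group appears on both sides of the arrow with its connections unchanged, still on the ring carbon beside C8. The other four ring carbons carry hydrogen. Neither side has a formal charge on any atom.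

Now the right side. The product, `CC(=O)Oc1cccc[c:8]1[N:1](C)[C:3](C)=[O:9]`, is a tertiary amide. N1 holds three carbons: C8, C3 and its methyl group. C3 keeps its methyl group and has become the carbonyl carbon, with O9 as the carbonyl oxygen. O9 has lost its link to the ring. O9-C3 rises to a double bond. C3-N1 drops to a single bond.

Bookkeeping for the step: one bond forms, one bond breaks, and two bonds change order. C3 stays attached to both O9 and N1 from left to right, and what changes there is which of the two holds the double bond. C8 is the atom that trades partners, O9 for N1. The aryl group, with its acetoxy group, moves as a unit from oxygen to nitrogen. The benzene ring is a six-membered carbon ring on both sides. Reactant and product are isomers, and C8, O9, C3 and N1 are the atoms to watch along the path.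

At B3LYP-D3(BJ)/def2-SVP in the gas phase: electronic energies, counted from the minimum at the reactant end of the path; a bond's progress is the share made of its change in Wiberg bond order between the path's two ends.

39.7 kcal/mol up to the saddle point, -19.4 kcal/mol from end to end of the path.

At the saddle point C8-N1 measures 1.80 Å (bond order 0.53) and C8-O9 measures 1.67 Å (bond order 0.60).

There the two forming and breaking bonds have come 46% of their way on the mean; in its class, 111 steps computed alike, the median is 46% and eight of ten lie between 45% and 47%: this step lies at that median.

These steps split at their median reaction energy, -18.7 kcal/mol: the more downhill half has its saddle points at a median of 46%, the other half at 46%: within a point of each other: in this class the two halves do not part; this step is of the more downhill half.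

Three classes computed alike, in the order of their median reaction energies, each with that median and with the median of how far the bonds have come at its saddle points: a 1,3-dipolar cycloaddition of a nitrile imine to an alkene, 279 steps: -56.1 kcal/mol, 23%; this step's class, 111 steps: -18.7 kcal/mol, 46%; a four-centre elimination of a hydrogen halide, 30 steps: +14.2 kcal/mol, 50%.

Within one point of the median of this step's class: there lie eight of ten or more of its steps, and so much a next step of the class has to allow for.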